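`C1N(CC[CH:1](C1)[N:7]1[CH2:4][CH2:6][CH:3]([CH3:2])[CH2:5][CH2:8]1)S(=O)(c1cnccc1)=O`

The part that moves is a saturated six-membered ring, C5-C8-N7-C4-C6-C3, and here it is in the whole molecule: `C1N(CC[CH:1](C1)[N:7]1[CH2:4][CH2:6][CH:3]([CH3:2])[CH2:5][CH2:8]1)S(=O)(c1cnccc1)=O`. What happens here is a piperidine ring moving out of its chair. Have a look at how the ring is dressed. Only two of its atoms carry anything, and they sit opposite each other. N7 is bonded to C1, a ring carbon of a second piperidine, and C3 carries the methyl group C2. The other four ring atoms, C4, C6, C5 and C8, are plain methylene groups. The second piperidine has a sulfonyl group on its own nitrogen, and that sulfonyl group leads on to a pyridine ring, all of it hanging from N7 through C1. The energies and geometries were produced by a neural network potential named OrbMol v2. No bond forms or breaks in this step, and the drawing is the same at both ends; all that differs is the fold of the ring.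

The drawing leaves some questions open. Which way do C1 and C2 point from the ring at the start? Is this chair the lower of the two? Where does the ring go from there, and how deep does it pucker on the way? Does N7 change its shape along the path? And what does the step cost?

C1 on N7 is axial and C2 on C3 is equatorial in the starting chair. Whether this chair is the lower of the two was not computed. A chair lies at the start and a twist-boat at the end. At the top the ring's puckering amplitude comes to 0.58 Å; it is 0.56 Å in the chair and 0.78 Å in the twist-boat. The angle sum at N7 is about 335° in the chair, 339° at the top and about 340° in the twist-boat.

The potential imitates ωB97M-V with def2-TZVPD. Now for the energies at those same three points. The scale is gas-phase electronic energy, from the first minimum. The ring makes a climb of 11.5 kcal/mol to the saddle point. The barrier rests on one initial conformer. The step ends 5.2 kcal/mol above its start. From there the twist-boat needs 6.3 kcal/mol for the reverse step. Other ways out of this chair, and the other chair, were not computed.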